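Student: How far does the barrier of this step move between the two kinds of calculation, and what do I allow for on a next step like it?

Tutor: Here is the reaction as drawn: `C[CH:9]([CH3:3])[CH:4](N)[O:8]O>>C[CH:9]([O:8]O)[CH:4](N)[CH3:3]`. A class here gathers steps in which the same bonds change; in this step a carbon-carbon bond forms, a carbon-oxygen bond forms, a carbon-carbon bond breaks and a carbon-oxygen bond breaks; its fellow members are steps that start from one molecule, from two public data sets, recomputed here. Of a structure only the changing bonds, and which of them have an atom in common, decide on membership; 10 non-hydrogen atoms is the largest member's size.

Begin with the groups on the reacting atoms. C4 bears an amino group, a hydrogen and a hydroperoxy group, attached through O8. Its neighbour C9 bears a hydrogen and two methyl groups, one of which has the label C3. The molecule is an open chain, with no ring and no formal charge anywhere as drawn. Two of those groups are the ones that change their carbon: the methyl group C3 and the hydroperoxy group. C9-C3 breaks, and C4-O8 breaks. C4-C3 forms, and C9-O8 forms. The four reacting atoms C3, C4, C9 and O8 make a ring at the saddle point. In the product the new bonds put the methyl group C3 on C4, next to the amino group and the hydrogen, and the hydroperoxy group on C9, next to the hydrogen and the unlabelled methyl group.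

On geometries from B3LYP-D3(BJ)/def2-SVP throughout: electronic energies in the gas phase, with barriers from the minimum at the reactant end of the path. -0.9 kcal/mol: by so much this step's barrier moves from B3LYP/def2-SVP, 87.3 kcal/mol, to B3LYP-D3(BJ)/def2-SVP, 86.4 kcal/mol. Its class, 95 steps computed alike, has a median of -0.6 kcal/mol for that change, with eight of ten from -1.2 kcal/mol to 0.0 kcal/mol: this step lies inside that span. Add the class's median to a barrier at B3LYP/def2-SVP: in eight of ten or more of these steps the sum lay within 0.6 kcal/mol of the barrier at B3LYP-D3(BJ)/def2-SVP; on a next step of the class allow for as much. With nothing added this step's barriers at B3LYP/def2-SVP and at B3LYP-D3(BJ)/def2-SVP lie 0.9 kcal/mol apart; once the median is added the distance is 0.3 kcal/mol (the sum: 86.7 kcal/mol): within the allowance. The 95 steps counted include this step.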